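A forecaster working blind had the drawn structures, the bonds that change, the level of theory and the medium in front of it; the numbers of the calculation stayed hidden from it. The step as drawn is `C[S:5][O:1][CH2:3][C:6]#[C:2]c1ccco1>>C[S@@:5](=[O:1])[C:2](c1ccco1)=[C:6]=[CH2:3]`. The step drawn here, read from left to right, is a [2,3]-sigmatropic rearrangement of a propargylic sulfenate to an allenyl sulfoxide.

In the reactant, S5 carries the methyl group and is single-bonded to O1. O1 is joined to the methylene carbon C3, C3 to the alkyne carbon C6, and C6 by a triple bond to C2, which bears the furan ring. In the product, S5 still carries the methyl group, O1 stands on it by a double bond, and S5 is also bonded to C2, while C2, C6 and C3 make up the allene with a methylene end at C3. S5 is thus bonded to two atoms on the left of the arrow and to three on the right. Read from left to right, C2-S5 forms and C3-O1 breaks. C2-C6 goes from a triple bond to a double bond, and C6-C3 rises to a double bond.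

The forecaster argued that the weak sulfur-oxygen single bond of the reactant would give way to a robust sulfur-oxygen double bond and a conjugated allene. The forecaster concluded that the step should be clearly exothermic. From that driving force the forecaster inferred that the transition state would be early and lie toward the reactant side. The forecaster reasoned that the furan ring on C2 would spread out any partial radical or negative character at that carbon and would lower the barrier. For the new bond to sulfur, the forecaster reasoned that a large sulfur atom and a long-range interaction would keep C2-S5 long at the transition state, well beyond its length in the product. The breaking C3-O1 bond was expected to stretch only moderately, to suit an early transition state. The forecaster inferred its barrier from the driving force and the furan ring.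

The calculation then takes these questions one at a time. The level is PBE0-D3(BJ)/def2-TZVP//B3LYP-D3(BJ)/def2-SVP in the gas phase and the energies are given in electronic energy, unless something else is named; a barrier is counted from the minimum at the reactant end of the path. The path has a single stage. The reacting atoms form a ring of five atoms at the transition state. That transition state is characterised by a single imaginary frequency of 345i cm-1. For the height of the step, the calculation gives a barrier in electronic energy above the minimum at the reactant end of the path at PBE0-D3(BJ)/def2-TZVP//B3LYP-D3(BJ)/def2-SVP in the gas phase that comes to 16.3 kcal/mol. The blind forecast of 17.0 kcal/mol for the barrier in electronic energy above the minimum at the reactant end of the path at PBE0-D3(BJ)/def2-TZVP//B3LYP-D3(BJ)/def2-SVP in the gas phase came out 0.7 kcal/mol too high, which counts as a hit. Across the whole step the energy balance is a reaction energy in electronic energy between the minima at the two ends of the path at PBE0-D3(BJ)/def2-TZVP//B3LYP-D3(BJ)/def2-SVP in the gas phase that comes to -5.5 kcal/mol.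

Geometry comes next, beginning with the new bond to sulfur. This bond is marked by a C2-S5 distance of 1.88 Å at the product end of the path and a C2-S5 distance of 2.25 Å at the transition state. The forecast of 2.40 Å for C2-S5 came out 0.15 Å too long, which counts as a hit. The carbon-oxygen bond that breaks runs from a C3-O1 distance of 1.43 Å at the reactant end of the path to a C3-O1 distance of 1.85 Å at the transition state. The forecast of 1.95 Å for C3-O1 came out 0.10 Å too long, which counts as a hit.

The electrons are the remaining question. Charges are IAO charges and bond orders are Wiberg bond orders in the IAO basis, at B3LYP-D3(BJ)/def2-SVP. The forming bond carries a bond order of 0.42 for C2-S5 at the transition state, and the breaking bond carries a bond order of 0.51 for C3-O1. Around the ring, the remaining bonds show a bond order of 1.40 for C6-C3, a bond order of 1.11 for O1-S5 and a bond order of 2.19 for C2-C6. The charges set S5 with a charge of 0.32 e at the reactant end of the path beside S5 with a charge of 0.72 e at the transition state. At the other end of the sulfur-oxygen bond stands O1 with a charge of -0.49 e at the reactant end of the path, beside O1 with a charge of -0.65 e at the transition state. C2-S5 makes up 13% of the stretching of the two forming and breaking bonds in the imaginary mode, and C3-O1 makes up 87% of the stretching of the two forming and breaking bonds in the imaginary mode. On progress, C2-S5 stands at 56% of its change in bond order at the transition state, and C3-O1 stands at 47% of its change in bond order. The two forming and breaking bonds have made 51% of their change in bond order on average, alongside a synchronicity of 0.92 at the transition state. On the position of the transition state, the blind forecast that the transition state would be early does not hold: this is a central transition state.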